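In the reaction as drawn, `CC[C@H]1[C@H](C=O)[C@@H:4]2[CH:3]=[N:8][C@@:9]1(C)[N:7]=[N:6]2>>CC[C@H]1[C@H](C=O)[CH:4]=[CH:3][N:8]=[C:9]1C.[N:6]#[N:7]`, C9 carries a methyl group and C4 a hydrogen; the ring carbon bonded to C9 carries an ethyl group, and the ring carbon bonded to C4 carries a formyl group. As drawn, from left to right, this step is a retro-Diels-Alder loss of dinitrogen from the bicyclic adduct of an azine and an alkene. The reactant, `CC[C@H]1[C@H](C=O)[C@@H:4]2[CH:3]=[N:8][C@@:9]1(C)[N:7]=[N:6]2`, is a bicycle with C4 and C9 as bridgeheads, linked by three bridges of two atoms each: N6 and N7, joined by a double bond; C3 and N8, also joined by a double bond; and the two ring carbons that bear the ethyl and formyl groups. N6 and C3 are bonded to C4, whereas N7 and N8 are bonded to C9. C9-N7 breaks and N6-C4 breaks, and no bond forms between atoms that are unbonded in the reactant. N6 and N7 leave as dinitrogen, `[N:6]#[N:7]`, in which N7-N6 is a triple bond. The other product, `CC[C@@H]1[C:9](C)=[N:8][CH:3]=[CH:4][C@H]1C=O`, is a six-membered ring with N8 as its one nitrogen. In this ring, C4-C3 rises to a double bond, C9-N8 rises to a double bond, and C3-N8 drops to a single bond. C4 and C9, stereocentres in the reactant, are doubly bonded ring atoms in the product. The geometries come from B3LYP-D3(BJ)/def2-SVP and stay the same at both levels; electronic energies in the gas phase are used throughout; reaction energies are differences between the separate, relaxed molecules of the two sides. This step's reaction energy is -37.4 kcal/mol at M06-2X/def2-TZVP and -35.5 kcal/mol at ωB97M-V/def2-TZVP; the shift is +1.9 kcal/mol. Over 538 counted steps of this class, the shift has its median at +2.1 kcal/mol; +1.8 kcal/mol to +2.5 kcal/mol holds eight of ten; this step is among those counted and lies inside that span. With a further step of this class in hand, the class's rule gives that step's reaction energy at ωB97M-V/def2-TZVP as the one at M06-2X/def2-TZVP plus 2.1 kcal/mol, give or take 0.4 kcal/mol, as far as that span reaches from the median; what the margin covers is the shift's spread among the counted steps, not the error of either level. For this step the rule yields -37.4 kcal/mol plus 2.1 kcal/mol, that is -35.3 kcal/mol; the calculation at ωB97M-V/def2-TZVP has -35.5 kcal/mol, 0.2 kcal/mol away, inside the margin.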